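The exam question: for the step `C1C=C2[C@H]([C@]3([C@@]1([CH:4]=[O:11])C[C@@H](CC3)O)C)CC2.C1[N:2]([C@@H](CC1)[C:8]([OH:6])=O)[C:9]1=[CH:10]COCC1>>C1CC[C@@H]([C:8](=O)[O-:6])/[N+:2]1=[C:9]1/[C@H:10]([C@@H:4]([OH:11])[C@@]23CC=C4[C@@H](CC4)[C@]3(C)CC[C@@H](O)C2)COCC1`, what is the barrier, and how long are C4-C10 and O11-H6 in the transition structure?

The forecaster pictured C10 attacking C4 and H6 moving from O6 to O11 in one compact cyclic transition state. N2 would take up positive charge, and the carboxylate left behind would pair with that iminium. The forecaster reasoned that such a charge-separated product should lie uphill in the gas phase, and that the transition state should be fairly late. The forecaster argued that charge separation should be tolerable only once the proton had largely moved, because an alkoxide should be far more basic than a carboxylate. It expected the proton to sit closer to O11 than to O6 but stretched beyond a normal hydroxyl length. The forecaster thought that the partners would need real bonding between C4 and C10 to drive the proton shift. For the barrier, the forecaster reasoned that a neopentyl-like aldehyde on a quaternary ring-fusion carbon would meet a ring carbon at C10 and that this would raise the cost somewhat. The forecaster expected acid activation and the enamine push to keep the electronic cost small. It reasoned that joining two molecules should add an entropy penalty in free energy. The forecaster concluded that these terms would add up to its figure for the free energy barrier.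

Now the calculation. What happens here is an addition of a proline enamine to an aldehyde.

In the reactants H6 is bonded to O6 of the carboxylic acid, and C4 is an aldehyde carbon doubly bonded to O11. In the product C4 is bonded to C10 and to the hydroxyl oxygen O11, which carries the former H6. The carboxylate on C8 bears the negative charge there, and N2 bears the positive one. Two bonds form, C4-C10 and O11-H6, and one breaks, H6-O6. In the drawn product C9-C10 turns into a single bond, N2-C9 becomes double and C4-O11 becomes single.

The origin of both energies and geometries is a neural network potential named OrbMol v2. The scale is gas-phase free energy (low modes after Grimme, 1 atm and 298 K), from the separate molecules.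

The overall step comes with a reaction energy of 17.8 kcal/mol between the separated, relaxed molecules of the two sides. For the transition state the calculation gives a barrier of 26.8 kcal/mol. The blind forecast of 20.0 kcal/mol for the barrier ended up 6.8 kcal/mol too low. The path started from one starting conformer.

Next comes the carbon-carbon bond, with C4-C10 at 1.95 Å in the transition structure. The forecast of 1.95 Å for C4-C10 came out right to the printed digit. The product has a C4-C10 separation of 1.58 Å at the end of the path.

Wiberg bond orders come from GFN2-xTB. The forming bond at the saddle point has a bond order of 0.48 for C4-C10 in the transition state. On the enamine side of the same structure stand a bond order of 1.29 for C9-C10 and a bond order of 1.42 for N2-C9. The aldehyde and the acid group contribute a bond order of 1.39 for C4-O11 and a bond order of 1.26 for O6-C8.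

That leaves the proton. The reactant has H6-O6 at 0.98 Å at the path's start, and the product has O11-H6 at 1.00 Å at the path's product end. Between O6 and O11 in the transition state, the computation gives a bond order of 0.61 for H6-O6 in the transition structure and a bond order of 0.22 for O11-H6. O11-H6 at the saddle, 1.39 Å, is longer than H6-O6, 1.07 Å. The guess that the proton would sit closer to O11 than to O6 did not hold. The blind forecast of 1.20 Å for O11-H6 at the saddle point came out 0.19 Å too short. The potential imitates ωB97M-V with def2-TZVPD. A fit to DFT on similar steps lowered the energy of the saddle point by three tenths of a kcal/mol.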